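The pentafluorophenyl member is drawn as `Fc1c(F)c(F)c([C:10]([CH:4]=[C:3]=[O:8])=[O:1])c(F)c1F.CO[C:6]#[CH:7]>>CO[c:6]1[o:1][c:10](-c2c(F)c(F)c(F)c(F)c2F)[cH:4][c:3](=[O:8])[cH:7]1`, and the dimethoxymethyl member as `COC(OC)[C:10](=[O:1])[CH:4]=[C:3]=[O:8].CO[C:6]#[CH:7]>>COC(OC)[c:10]1[o:1][c:6](OC)[cH:7][c:3](=[O:8])[cH:4]1`.

Taken from left to right as drawn, the one reaction is a [4+2] cycloaddition of an alpha-oxoketene with an alkyne to a 4H-pyran-4-one and so is the other.

Both reactions share one partner, the alkyne, which carries a methoxy group on C6 and a hydrogen on C7. Beside it on each left-hand side stands an alpha-oxoketene, in which the ketone carbon C10, double-bonded to O1, is joined through C4 to the ketene carbon C3, itself double-bonded to C4 and to O8. On each right-hand side stands one molecule, a six-membered ring of O1, C6, C7, C3, C4 and C10, with O8 on C3 and the methoxy group on C6. The right-hand side has two bonds that the left-hand side has not: O1-C6 forms, and C3-C7 forms. No bond between two atoms is gone; others change their drawn order. O1-C10 drops to a single bond, C4-C3 drops to a single bond, and C10-C4 rises to a double bond. C6-C7, a triple bond on the left, is a double bond on the right. The one group that is changed stands on C10: in the pentafluorophenyl member it is a benzene ring bearing five fluorine atoms, joined through a ring carbon, and in the dimethoxymethyl member a carbon bearing two methoxy groups and a hydrogen. On the left-hand side this group sits on the carbonyl carbon C10, and on the right-hand side on the ring carbon C10: on an atom whose bonds change, next to O1, one end of the new bond O1-C6.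

Reactants and products keep the structures optimised at B3LYP-D3(BJ)/def2-SVP, where their harmonic frequencies are computed as well; lower means further towards the negative; at 1.0 kcal/mol or less apart, two reaction energies are too close to call; right-hand side less left-hand side, taken between the separate, relaxed molecules of the two sides: that is either member's reaction energy; the reaction energies compared come from the single level B3LYP-D3(BJ)/def2-SVP, for the gas phase; in the free energies the temperature is 298.15 K and each molecule is an ideal gas at 1 atm; where two molecules become one, the free motion of two is traded for vibration in one, and the entropy so lost puts the reaction energy in free energy above the electronic one.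

The pentafluorophenyl member's reaction energy in electronic energy amounts to -75.9 kcal/mol, the dimethoxymethyl member's to -72.1 kcal/mol: a difference of 3.8 kcal/mol, and the pentafluorophenyl member lies lower.

In free energy, -56.1 kcal/mol is computed as the reaction energy of the pentafluorophenyl member, -53.2 kcal/mol as that of the dimethoxymethyl member, so that the pentafluorophenyl member lies 2.9 kcal/mol lower.

The dimethoxymethyl member's reaction energy less the pentafluorophenyl member's equals the energy of an exchange on paper, in which the dimethoxymethyl member's reaction runs forwards and the pentafluorophenyl member's backwards.

From electronic energy to free energy, +19.8 kcal/mol is the shift of the pentafluorophenyl member's reaction energy and +18.9 kcal/mol that of the dimethoxymethyl member's; that takes the difference from +3.8 kcal/mol to +2.9 kcal/mol: a change of 0.9 kcal/mol.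

The count for this class covers 333 pairs built from 229 reactions: the median sizes are 18.8 kcal/mol for the shift of a reaction energy and 0.5 kcal/mol for the change of a difference; in eight pairs out of ten the change stays at 1.1 kcal/mol or less; a lower member can be named in electronic energy in 217 pairs: in free energy the same member is lower in 201, the other in none, and the call is too close in 16; that count includes this pair.

On a further pair from this class, the difference in electronic energy is kept as the estimate in free energy, with 1.1 kcal/mol either way covering eight cases out of ten; the lower member stays the lower in 201 of 217 pairs that can be ranked; one reaction energy alone shifts by 18.8 kcal/mol in the median, at least double the 0.5 kcal/mol of a difference; the counts compare one setting with the other and give no verdict on the harmonic treatment.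

This pair: a change of 0.9 kcal/mol in the difference, within the 1.1 kcal/mol that covers eight pairs in ten; in electronic energy as in free energy, the lower reaction energy belongs to the pentafluorophenyl member.

How often such an estimate holds was counted on some computed cases of the class; for further cases it may hold less often.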